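`COC(=O)C[N+:3](=[CH2:4])[O-:1].C1CC1[CH:5]=[CH2:2]`

Could you walk me through this reaction, bond by bond, from the two starting molecules onward?

Two bonds have to be made, C4-C2 and O1-C5, in this reaction: `COC(=O)C[N+:3](=[CH2:4])[O-:1].C1CC1[CH:5]=[CH2:2]>>COC(=O)C[N:3]1[CH2:4][CH2:2][C@@H:5](C2CC2)[O:1]1`. The step drawn here, read from left to right, is a 1,3-dipolar cycloaddition of a nitrone to an alkene. As drawn, nothing breaks outright: C4-N3 drops to a single bond, and so does C2-C5.

Take the left side of the drawing atom by atom. C4 is the methylene end of the nitrone, double-bonded to N3. N3 carries the formal positive charge and the side chain with the ester group. O1 sits on N3 and carries the formal negative charge. So the nitrone offers three atoms in a row, C4, N3 and O1, with a carbon at one end and an oxygen at the other. In the alkene, C2 is the terminal methylene and C5 bears the cyclopropyl group. C4 pairs with C2, which joins carbon to carbon, and O1 pairs with C5, which joins oxygen to carbon. On the right of the drawing, O1, N3, C4, C2 and C5 make up a ring of five atoms, with the ester side chain on N3 and the cyclopropyl group on C5. The three-membered ring of the cyclopropyl group stays whole, and the ester group stays as drawn.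

Now for what the calculation adds, and first its conventions. Here the level is B3LYP-D3(BJ)/def2-SVP in the gas phase, energies are told in electronic energy and a barrier is measured from the complex of the two partners, save where something else is named. Bond orders are Wiberg bond orders in the IAO basis and charges are IAO charges. The calculation follows the exo path.

Look at the pairs C4 and C2, and O1 and C5, on the climb. 25% of the way along the stretch of the path in which the bonds change, the electronic energy at B3LYP-D3(BJ)/def2-SVP in the gas phase lies 9.6 kcal/mol above the complex of the two partners; C4-C2 measures 2.47 Å (bond order 0.15), O1-C5 measures 2.42 Å (0.12).

Where does the transition state lie? The transition state comes at 46% of the stretch of the path in which the bonds change. How high does it stand? The calculation gives a barrier that comes to 13.3 kcal/mol in electronic energy above the complex of the two partners at B3LYP-D3(BJ)/def2-SVP in the gas phase, and beside it stands a barrier that comes to 15.8 kcal/mol in electronic energy above the complex of the two partners at ωB97M-V/def2-TZVP//B3LYP-D3(BJ)/def2-SVP in the gas phase. How far have the two forming bonds come at that point? At the transition state the two forming bonds stand, on average, at 36% of their change in bond order; under 40% counts as early and over 60% as late, so it is early; the per cent of the stretch measures something else, the place on the way. The path has a single stage.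

Look once more at C4-C2 and O1-C5, now on the descent. 99% of the way along the stretch of the path in which the bonds change, the electronic energy at B3LYP-D3(BJ)/def2-SVP in the gas phase lies 18.9 kcal/mol below the complex of the two partners; C4-C2 measures 1.56 Å (bond order 0.97), O1-C5 measures 1.60 Å (0.84). The point at 99% of that stretch is not the path's end: its energy stands 7.1 kcal/mol above the minimum at the product end of the path. Overall, the step has a -26.0 kcal/mol reaction energy in electronic energy between the minima at the two ends of the path at B3LYP-D3(BJ)/def2-SVP in the gas phase.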